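Study note on one step, forecast against calculation. The forecaster saw the structures, the bonds that change, the level and the medium, and it saw no number of the calculation. No energy, no length and no charge reached it.

The step as drawn: `C[C:1]#[N+:7][CH2-:4].C[C:6]#[C:8]Cc1ccccc1>>C[C:1]1=[N:7][CH2:4][C:6](C)=[C:8]1Cc1ccccc1`. As drawn, from left to right, this step is a 1,3-dipolar cycloaddition of a nitrile ylide to an alkyne. Partner A is `[CH2-:4][N+:7]#[C:1]C`, which bears C1, C4 and N7, and partner B is `C[C:6]#[C:8]Cc1ccccc1`, which bears C6 and C8.

Reading the drawing: in partner A, N7 sits between C1 and C4, joined to C1 by a triple bond and to C4 by a single bond. C4 is a methylene end with a formal negative charge, N7 carries the formal positive charge, and C1 bears a methyl group. In partner B, C6 and C8 share the triple bond, with a methyl group on C6 and a benzyl group on C8. Two bonds form, C1-C8 and C4-C6. The product has a five-membered ring with one nitrogen in it and two double bonds, one between carbon and nitrogen and one between carbon and carbon.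

From this drawing the forecaster reasoned that C4 would be the carbanionic end. It expected the highest occupied orbital of the dipole to be concentrated on C4, which is probably mistaken, as in a simple nitrile ylide that orbital is usually largest on the nitrilium carbon, C1. It thought the alkyne would be only weakly activated, with alkyl groups alone on C6 and C8. It reasoned that bonding would be dominated by donation from C4 into the alkyne. The forecaster thought, again probably mistakenly, that the nitrilium carbon C1, usually the more nucleophilic end of such an ylide, would be the less nucleophilic end. C4-C6 should then be the clearly shorter of the two forming bonds at the transition state, and C1-C8 should be the longer one.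

For the height of the barrier, the forecaster judged that a nitrile ylide would be among the most reactive dipoles. It expected the plain alkyl alkyne to raise the barrier somewhat above the minimum, and it expected the methyl groups on C1 and C6 to add a little more. The forecaster reasoned that a strongly exothermic step would push the transition state toward the reactant side. It concluded that both forming bonds should stay long and that the transition state should be early.

On to the calculation, starting with the shape of the path. The path has a single stage, and the saddle point carries a single imaginary frequency of 349i cm-1. The optimised structure has a C1-C8 distance of 2.45 Å at the transition state. The forecast of 2.60 Å for C1-C8 is 0.15 Å longer than the calculated value and counts as a hit. Turning to the other forming bond, the geometry has a C4-C6 distance of 2.48 Å. The forecast of 2.22 Å for C4-C6 is 0.26 Å shorter than the calculated value. For scale, the calculation has a C1-C8 distance of 1.49 Å at the product end of the path and a C4-C6 distance of 1.51 Å.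

Bonding next. Bond orders are Wiberg bond orders in the IAO basis and charges are IAO charges, at B3LYP-D3(BJ)/def2-SVP. How far have the bonds come? The two new contacts show a C1-C8 bond order of 0.20 at the transition state and a C4-C6 bond order of 0.21. C1-C8 stands at 19% of its change in bond order, and C4-C6 stands at 20% of its change in bond order. At the transition state, C4-C6 and C1-C8 are about equally far along, with a synchronicity of 0.96 at the transition state. In the motion across the saddle point, of the stretching of the two forming bonds in the imaginary mode, C4-C6 makes up 66%. The bonds that already exist in the partners stand at a C8-C6 bond order of 2.57 at the transition state and a C4-N7 bond order of 1.45. Charge has moved as well: partner A has given up 0.11 e of charge at the transition state, and partner B has taken up 0.11 e of charge at the transition state. Back to the two forming bonds as a pair: the two forming bonds have made 20% of their change in bond order on average at the transition state. The blind forecast that the transition state would be early holds: the transition state is early.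

Now the energies, which I keep for the end of these notes. Barriers are counted from the separated molecules; unless something else is named they are given in electronic energy, in the gas phase, at ωB97M-V/def2-TZVP//B3LYP-D3(BJ)/def2-SVP. Partner by partner, the 10.8 kcal/mol of electronic energy to distort partner A, the 9.0 kcal/mol of electronic energy to distort partner B and the electronic interaction energy of -14.2 kcal/mol between them add up to the barrier of 5.6 kcal/mol in electronic energy above the separated molecules at B3LYP-D3(BJ)/def2-SVP in the gas phase. Two checks with a continuum around the molecules come next. Going from the gas phase to a conductor-like polarizable continuum model of toluene at B3LYP-D3(BJ)/def2-SVP, in electronic energy, raises the barrier, counted from the separated molecules, by 1.5 kcal/mol. Going from the gas phase to the SMD (solvation model based on density) continuum model of acetonitrile at B3LYP-D3(BJ)/def2-SVP, in electronic energy, raises the barrier, counted from the separated molecules, by 3.4 kcal/mol. Over the whole step, the calculation has a reaction energy in electronic energy between the separate, relaxed molecules of the two sides at ωB97M-V/def2-TZVP//B3LYP-D3(BJ)/def2-SVP in the gas phase that comes to -96.7 kcal/mol. Last comes the height of the climb itself. The barrier in electronic energy above the separated molecules in the gas phase, always with the saddle point and the minima on both sides as optimised at B3LYP-D3(BJ)/def2-SVP, comes to 5.6 kcal/mol at B3LYP-D3(BJ)/def2-SVP, 7.2 kcal/mol at M06-2X/6-311+G(d,p), 8.4 kcal/mol at ωB97X-D/6-311+G(d,p), 7.7 kcal/mol at ωB97X-D/def2-SVP and 8.4 kcal/mol at ωB97M-V/def2-TZVP. The blind forecast of 11.0 kcal/mol for the barrier in electronic energy above the separated molecules at ωB97M-V/def2-TZVP//B3LYP-D3(BJ)/def2-SVP in the gas phase lies 2.6 kcal/mol over the calculated value.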